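Read from `C[CH:5]=[N+:2]=[N-:4].C/[CH:3]=[N:7]/C>>C[C@@H:5]1[N:2]=[N:4][N:7](C)[C@H:3]1C`, the bonds to be made are C5-C3 and N4-N7, while C5-N2 drops to a single bond and C3-N7 drops to a single bond. As drawn, from left to right, this step is a 1,3-dipolar cycloaddition of a diazo compound to an imine. On the left stands the diazo compound `C[CH:5]=[N+:2]=[N-:4]`, an open chain of C5, N2 and N4 with a formal positive charge on N2 and a formal negative charge on N4. C5 carries one methyl group and one hydrogen. Its partner, the imine `C/[CH:3]=[N:7]/C`, has one methyl group and one hydrogen on C3 and one methyl group on N7, the two methyl groups drawn trans across the double bond. On the right stands one neutral molecule, `C[C@@H:5]1[N:2]=[N:4][N:7](C)[C@H:3]1C`, a ring of five atoms running C5, N2, N4, N7, C3. C5 and C3 are stereocentres in it, each drawn with a defined configuration. N7 has three single bonds, to N4, to C3 and to its methyl group. All energies are electronic energies in the gas phase; only the level of the energy changes: the geometries are those of B3LYP-D3(BJ)/def2-SVP; by reaction energy is meant the difference between the separate, relaxed molecules of the two sides. From M06-2X/def2-TZVP to ωB97M-V/def2-TZVP this step's reaction energy goes from -27.8 kcal/mol to -31.2 kcal/mol, a shift of -3.4 kcal/mol. Within the class, over 68 counted steps, the median shift is -3.7 kcal/mol, with eight of ten between -4.2 kcal/mol and -2.9 kcal/mol; this step is among those counted and lies inside that span. For a further step of this class, take 3.7 kcal/mol off the value at M06-2X/def2-TZVP, and the result estimates its reaction energy at ωB97M-V/def2-TZVP, allowing 0.8 kcal/mol, as far as that span reaches from the median; such a margin covers the move from one level to the other and says nothing of the error left at the second. On this step: -27.8 kcal/mol less 3.7 kcal/mol gives -31.5 kcal/mol; at ωB97M-V/def2-TZVP the calculation gives -31.2 kcal/mol; 0.3 kcal/mol apart, inside the margin.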